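On seeing `CC[C:6](CC(F)(F)F)([CH2:8]C)[S@:7](C)=[O:9]>>CC/[C:6](CC(F)(F)F)=[CH:8]\C.C[S:7][OH:9]`, the forecaster pictured a closed loop of moving electrons. The step drawn here, read from left to right, is a sulfoxide syn elimination. On the left, C6 carries four groups: an ethyl group, a methylene that leads on to the trifluoromethyl group, the methylene carbon C8 with its methyl group, and the sulfur S7. S7 also bears a methyl group and the doubly bonded oxygen O9, and H8 is one of the two hydrogens on C8. Three drawn bonds are at stake: H8-C8 breaks, C6-S7 breaks and H8-O9 forms. C8-C6 rises to a double bond, and S7-O9 drops to a single bond. The products are the alkene `C/[CH:8]=[C:6](\CC)CC(F)(F)F` and `C[S:7][OH:9]`, and H8 ends up on the oxygen of the second. No atom carries a formal charge on either side. The forecaster reasoned that O9 would reach back to H8 while C6-S7 stretched. It assumed that no charges would be generated around the loop. It reasoned that freeing the fully substituted C6 from the sulfur would ease the climb. A trisubstituted internal alkene taking shape should lower the transition state as well. The forecaster thought that the trifluoromethyl group would disfavour positive character on C6, but it judged that effect small since the transition state should be cyclic and nearly neutral. H8 should also leave a secondary carbon with greater ease than a primary one. The forecaster concluded that the barrier should lie below that of an unbranched sulfoxide. The forecaster expected H8 to stand between C8 and O9 at the saddle point, with H8-C8 stretched and H8-O9 partly formed. It guessed a length for each of these two bonds. Bond breaking and bond making should both be under way at that point and neither should be complete; the forecaster concluded that the transition state would be central. The calculation begins from a reactant with H8-C8 at 1.10 Å at the reactant end of the path and C6-S7 at 1.93 Å. The next question is where H8 stands at the saddle point. On the carbon side the optimised structure has H8-C8 at 1.29 Å at the transition state. The forecast of 1.35 Å for H8-C8 is 0.06 Å longer than the calculated value and counts as a hit. On the oxygen side the same structure has H8-O9 at 1.32 Å. The forecast of 1.28 Å for H8-O9 is 0.04 Å shorter than the calculated value and counts as a hit. The path ends with H8-O9 at 0.98 Å at the product end of the path. The saddle-point geometry also contains C6-S7 at 2.53 Å at the transition state and an angle H8-C8-C6-S7 of -2° at the transition state. How high does that geometry lie? The setting, unless another is named: electronic energy, ωB97M-V/def2-TZVP//B3LYP-D3(BJ)/def2-SVP, the gas phase, with a barrier measured from the reactant at its lowest located minimum. Level after level on the same structures (the saddle point and the minima on both sides, from B3LYP-D3(BJ)/def2-SVP), the barrier in electronic energy above the reactant at its lowest located minimum in the gas phase reads 21.0 kcal/mol at B3LYP-D3(BJ)/def2-SVP, 22.3 kcal/mol at B3LYP/6-31G(d), 27.3 kcal/mol at ωB97X-D/6-311+G(d,p), 31.1 kcal/mol at ωB97X-D/def2-TZVP and 32.2 kcal/mol at ωB97M-V/def2-TZVP. The blind forecast of 28.0 kcal/mol for the barrier in electronic energy above the reactant at its lowest located minimum at ωB97M-V/def2-TZVP//B3LYP-D3(BJ)/def2-SVP in the gas phase lies 4.2 kcal/mol under the calculated value. The step as a whole comes with a reaction energy of 13.1 kcal/mol between the separate, relaxed molecules of the two sides, in electronic energy at ωB97M-V/def2-TZVP//B3LYP-D3(BJ)/def2-SVP in the gas phase. A change of medium is the next question. At B3LYP-D3(BJ)/def2-SVP, in electronic energy, a conductor-like polarizable continuum model of acetonitrile in place of the gas phase raises the barrier, counted from the reactant at its lowest located minimum, by 1.4 kcal/mol. At B3LYP-D3(BJ)/def2-SVP, in electronic energy, a conductor-like polarizable continuum model of toluene in place of the gas phase moves the barrier, counted from the reactant at its lowest located minimum, by 0.7 kcal/mol: the two values count as about the same. Last comes the look of the transition state. The bond orders are of Wiberg's kind, in the IAO basis and the charges are IAO charges, at B3LYP-D3(BJ)/def2-SVP. The saddle point shows an H8-O9 bond order of 0.37 at the transition state and an H8-C8 bond order of 0.51. Between the two carbons the calculation finds a C8-C6 bond order of 1.31. The bond order of C6-S7 at the transition state, 0.34, is smaller than that of H8-C8, 0.51. At S7 the path starts with a charge of 0.99 e on S7 at the reactant end of the path and reaches a charge of 0.59 e on S7 at the transition state. At O9 it starts with a charge of -0.87 e on O9 at the reactant end of the path and reaches a charge of -0.70 e on O9 at the transition state. H8-O9 has covered 45% of the way to its product bond order, and H8-C8 has covered 48% of the way to its product bond order. C6-S7 has covered 56% of the way to its product bond order. At the transition state, H8-C8 and H8-O9 are about equally far along. On average the three forming and breaking bonds stand at 50% of their change in bond order at the transition state. The same point has a synchronicity of 0.94 at the transition state. Along the path the bonds change in one stage. The blind forecast that the transition state would be central holds: the transition state is central.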